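The reactant end of the path holds two molecules, the azide `C[N:9]=[N+:6]=[N-:5]` and the alkene `CC(=O)[C:8](C)=[CH2:1]`, and the step is drawn to the ring `CC(=O)[C@@:8]1(C)[N:5]=[N:6][N:9](C)[CH2:1]1`. The step drawn here, read from left to right, is a 1,3-dipolar cycloaddition of an azide to an alkene. In the azide, a methyl group sits on N9, N9 is bonded to N6, which carries the formal positive charge, and N6 is bonded to the terminal N5, which carries the formal negative charge. Both nitrogen-nitrogen links are drawn double. In the alkene, C1 is a methylene end, joined by a double bond to C8, and C8 also bears a methyl group and a carbonyl group. Reading across to the drawn ring, two bonds form: N9-C1 joins the methyl-bearing nitrogen to the methylene end, and N5-C8 joins the terminal nitrogen to the substituted alkene carbon. N9-N6 drops to a single bond, and C1-C8 drops to a single bond. N6-N5 is drawn double on both sides. The drawn ring has five atoms: N5, N6, N9, C1 and C8.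

Throughout, unless the sentence names something else, read every energy as electronic energy at B3LYP-D3(BJ)/def2-SVP in the gas phase and every barrier as measured from the complex of the two partners. Here bond orders are Wiberg bond orders in the IAO basis and charges are IAO charges. Along this path, where does the transition state lie? The transition state is reached at 40% of the stretch of the path in which the bonds change. The atoms to watch at that point are N9 with C1 and N5 with C8. 40% into the stretch of the path in which the bonds change, the electronic energy at B3LYP-D3(BJ)/def2-SVP in the gas phase stands at 17.4 kcal/mol above the complex of the two partners; N9-C1 is 2.04 Å long (bond order 0.39), N5-C8 is 2.30 Å long (0.27). How high is the barrier? The step faces a barrier that comes to 17.4 kcal/mol in electronic energy above the complex of the two partners at B3LYP-D3(BJ)/def2-SVP in the gas phase. The same structure carries a barrier that comes to 20.6 kcal/mol in electronic energy above the complex of the two partners at ωB97M-V/def2-TZVP//B3LYP-D3(BJ)/def2-SVP in the gas phase. At the transition state the reacting atoms form a ring of five atoms, and the arrangement is s-cis: the oxygen of the carbonyl group on C8 lies on the same side of its bond to C8 as the double bond C1-C8. How far have the two forming bonds come at the transition state? At the transition state the two forming bonds stand, on average, at 34% of their change in bond order; under 40% counts as early and over 60% as late, so it is early; the per cent of the stretch measures something else, the place on the way. Along the path the bonds change in one stage.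

The pairs to read next are again N9 with C1 and N5 with C8, with N9 keeping its methyl group. 76% into the stretch of the path in which the bonds change, the electronic energy at B3LYP-D3(BJ)/def2-SVP in the gas phase stands at 0.4 kcal/mol below the complex of the two partners; N9-C1 is 1.61 Å long (bond order 0.86), N5-C8 is 1.95 Å long (0.66). The point at 76% of that stretch is not the path's end: its energy stands 20.7 kcal/mol above the minimum at the product end of the path. The step carries a -21.1 kcal/mol reaction energy in electronic energy between the minima at the two ends of the path at B3LYP-D3(BJ)/def2-SVP in the gas phase.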